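`COc1ccccc1[C:1](=[O:3])[CH2:9][B:8](C)C`

The carbonyl carbon C1 of `COc1ccccc1[C:1](=[O:3])[CH2:9][B:8](C)C` bears two groups besides its oxygen O3: an aromatic ring and the methylene carbon C9. The ring is a benzene ring with a methoxy group on the carbon next to the one joined to C1, so the methoxy group stands ortho to the ketone. C9 carries two hydrogens and the boron atom B8, and B8 carries two methyl groups, giving boron three carbon neighbours and no bond to oxygen. The whole change is written `COc1ccccc1[C:1](=[O:3])[CH2:9][B:8](C)C>>COc1ccccc1[C:1]([O:3][B:8](C)C)=[CH2:9]`. As drawn, from left to right, this step is a 1,3-shift of boron from carbon to oxygen in an alpha-boryl ketone.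

Four bonds change, all of them among the atoms C1, O3, C9 and B8. In the reactant, O3 and C9 are both joined to C1, and B8 is joined to C9 alone, so C1 links the atom that boron starts on to the atom that it ends on. The bond B8-O3 forms, joining boron to the carbonyl oxygen. The bond B8-C9 breaks, and boron parts from the methylene carbon. C9-C1 rises to a double bond, and C1-O3 drops to a single bond. As drawn, the aromatic ring stays on C1, its methoxy group stays in place, and the two methyl groups stay on B8; none of these groups has a bond that changes. What is new in the product is a terminal methylene end at C9, doubly bonded to C1, and an oxygen O3 that now links C1 to boron.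

On geometries from B3LYP-D3(BJ)/def2-SVP throughout: electronic energies in the gas phase, with barriers from the reactant at its lowest located minimum. +3.9 kcal/mol: by so much this step's barrier moves from B3LYP/def2-SVP, 9.1 kcal/mol, to B3LYP-D3(BJ)/def2-SVP, 13.0 kcal/mol. Among the 41 steps of its class computed alike the median move is +0.9 kcal/mol; between +0.1 kcal/mol and +1.4 kcal/mol lie eight of ten: this step lies over the upper end of that span. In eight of ten or more of these steps the class's median, added to the barrier at B3LYP/def2-SVP, gave the barrier at B3LYP-D3(BJ)/def2-SVP to within 0.8 kcal/mol: on a next step of the class computed alike allow for that much. For this step the sum did not come within the allowance: 10.0 kcal/mol, 3.0 kcal/mol from its barrier at B3LYP-D3(BJ)/def2-SVP; without the median added the miss is 3.9 kcal/mol; this step is itself among the 41 steps counted.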